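I start with what the forecaster saw and what it never saw. It saw the structures, the bonds that change, the level and the medium. It saw no number of the calculation. I take the same place and look at the drawing.

The step is `c1cc([C:9]2=[CH:6][C@H:1]3[CH:5]=[CH:11][C@@H:4]2[CH2:3][CH2:8]3)ccn1>>c1cc(-[c:9]2[cH:4][cH:11][cH:5][cH:1][cH:6]2)ccn1.[CH2:3]=[CH2:8]`.

As drawn, from left to right, this step is a retro-Diels-Alder loss of an alkene from a bicyclooctadiene to an arene.

I read the left side atom by atom. C9 carries the pyridyl group. C9 is double-bonded to C6 and single-bonded to C4. C6 is bonded to C1. C1 is bonded to C5, C5 is double-bonded to C11, and C11 is bonded to C4. That closes the ring. C1 and C4 are the bridgeheads. A second link runs between them: C4 to C3, C3 to C8, C8 to C1.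

Now the right side. The ring of C1, C5, C11, C4, C9 and C6 is a benzene ring, and it still carries the pyridyl group on C9. C3 and C8 have left as ethylene, still joined to each other. Two bonds break: C4-C3 and C1-C8. That is all the drawing gives. From here I follow the forecaster.

The forecaster reasoned that a bicyclic diene going over to an arene and a small alkene should release a great deal of energy. The forecaster concluded that the transition state should resemble the reactant and be early.

How high should the climb be? The forecaster argued that two single bonds must lengthen at once before the arene gives anything back. It reasoned that the pyridyl group on C9 should trim the cost a little. It guessed one figure for the barrier on those lines.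

Should the two breaking bonds differ? The forecaster reasoned that C4-C3 should be the longer bond at the transition state because C9 is attached to C4. It thought C1-C8 should be the shorter one since C1 carries no such group. It guessed one length for each of them.

Now I open the calculation. I settle the terms of the energies.

Here the level is ωB97M-V/def2-TZVP//B3LYP-D3(BJ)/def2-SVP in the gas phase, energies are told in electronic energy and a barrier is measured from the minimum at the reactant end of the path, save where something else is named.

I ask how high the climb is. The computed path has a barrier that comes to 35.6 kcal/mol above the minimum at the reactant end of the path, in electronic energy at ωB97M-V/def2-TZVP//B3LYP-D3(BJ)/def2-SVP in the gas phase.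

The blind forecast of 34.0 kcal/mol for the barrier in electronic energy above the minimum at the reactant end of the path at ωB97M-V/def2-TZVP//B3LYP-D3(BJ)/def2-SVP in the gas phase proved 1.6 kcal/mol too low, which counts as a hit.

I stay with the energies for one more step. The two ends of the path are separated by a reaction energy of -0.9 kcal/mol between the minima at the two ends of the path, in electronic energy at ωB97M-V/def2-TZVP//B3LYP-D3(BJ)/def2-SVP in the gas phase. At this level and between these minima, the reaction energy is less favourable than the large release the forecaster expected.

Then I go to the geometry, one bond at a time. I commit to the bridge as the place to look. The path starts with a C4-C3 distance of 1.57 Å at the reactant end of the path. The optimised structure then shows a C4-C3 distance of 2.09 Å at the transition state.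

The forecast of 2.30 Å for C4-C3 proved 0.21 Å too long.

I take the other bridge bond the same way. It starts with a C1-C8 distance of 1.57 Å at the reactant end of the path. The saddle point has a C1-C8 distance of 2.12 Å at the transition state.

The forecast of 2.20 Å for C1-C8 proved 0.08 Å too long, which counts as a hit.

Distances alone do not tell me how the electrons are shared out, so I turn to bond orders.

Charges are IAO charges and bond orders are Wiberg bond orders in the IAO basis, at B3LYP-D3(BJ)/def2-SVP.

The breaking bonds carry a C4-C3 bond order of 0.49 at the transition state and a C1-C8 bond order of 0.46. The bridge itself has a C8-C3 bond order of 1.42. Around the ring I find a C4-C11 bond order of 1.21, a C4-C9 bond order of 1.17 and a C5-C1 bond order of 1.21. The ring also holds a C1-C6 bond order of 1.22, a C11-C5 bond order of 1.67 and a C6-C9 bond order of 1.59.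

I check the charges on the bridge carbons next. The path starts with C8 with a charge of -0.23 e at the reactant end of the path and C3 with a charge of -0.23 e. The saddle point has C8 with a charge of -0.27 e at the transition state and C3 with a charge of -0.27 e.

How do the two breaking bonds move along the path? Along the path C1-C8 and C4-C3 change together. Along the path the bonds change in one stage.

How far have they come at the saddle point? C4-C3 has covered 49% of the way to its product bond order at the transition state. C1-C8 has covered 52% of the way to its product bond order. On average the two breaking bonds stand at 50% of their change in bond order.

The blind forecast that the transition state would be early does not hold: this is a central transition state.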